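I read the groups off the drawing first. The drawing is `COC(=O)c1ccc([C:1]#[C:3][CH2:4][O:6][S:9]C)cc1>>COC(=O)c1ccc([C:1](=[C:3]=[CH2:4])[S@@:9](C)=[O:6])cc1`. C1 bears the aryl ring, and the ester group sits para on that ring. C1 is tied to C3 by the triple bond. C4 is a methylene group next to C3. O6 links C4 to S9, and S9 carries a methyl group. On the right, S9 sits on C1 and O6 sits on S9. C3 is the central carbon of the allene, with C4 as its methylene end.

I commit to the list of changes. C1-S9 forms. C4-O6 breaks. C3-C4 rises to a double bond. O6-S9 rises to a double bond. C1-C3 is triple on the left and double on the right.

The step drawn here, read from left to right, is a [2,3]-sigmatropic rearrangement of a propargylic sulfenate to an allenyl sulfoxide.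

The transition state holds a ring of five atoms: C1, C3, C4, O6 and S9.

Next I take a blind forecast made from these structures. The forecaster reasoned that S9 would attack C1 as C4-O6 let go. It pictured one concerted stage and no intermediate. It reasoned that the adjacent triple bond would assist the cleavage of C4-O6. It expected C4-O6 to change before C1-S9. It reasoned that a weak sulfur-oxygen single bond would become a strong sulfoxide bond. So it expected an early transition state. It judged this kind of shift to be intrinsically easy, and it guessed its barrier from that.

Now I walk the path from the reactant end. For the energies, what follows is electronic energy at B3LYP-D3(BJ)/def2-SVP in the gas phase wherever nothing else is named, with each barrier counted from the minimum at the reactant end of the path. For the bonds, bond orders are Wiberg bond orders in the IAO basis and charges are IAO charges.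

How many stages does the path have? The blind forecast that the path would run in one stage holds: the path runs in one stage.

I look at C1-S9 and C4-O6 at the top of the climb. 49% into the stretch of the path in which the bonds change, the electronic energy at B3LYP-D3(BJ)/def2-SVP in the gas phase stands at 21.4 kcal/mol above the minimum at the reactant end of the path; C1-S9 is 2.28 Å long (bond order 0.42), C4-O6 is 1.90 Å long (0.46). In the calculation the climb comes out as a 21.4 kcal/mol barrier in electronic energy above the minimum at the reactant end of the path at B3LYP-D3(BJ)/def2-SVP in the gas phase. Beside it stands a 22.1 kcal/mol barrier in electronic energy above the minimum at the reactant end of the path at ωB97M-V/def2-TZVP//B3LYP-D3(BJ)/def2-SVP in the gas phase. On the height, the blind forecast of 16.0 kcal/mol for the barrier in electronic energy above the minimum at the reactant end of the path at B3LYP-D3(BJ)/def2-SVP in the gas phase lies 5.4 kcal/mol under the calculated value.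

Where does the transition state lie? The transition state lies at 48% of the stretch of the path in which the bonds change. The blind forecast that the transition state would be early does not hold: judged by how far the bond changes have come, the transition state is central.

Do the two bonds change together or one after the other? C1-S9 is half changed at 47% of the stretch of the path in which the bonds change, and C4-O6 is half changed at 48% of that stretch. At the transition state, C1-S9 and C4-O6 are about equally far along. The sequence: the blind forecast that C4-O6 would change before C1-S9 along the path does not hold: along the path C1-S9 and C4-O6 change together.

I note that and move on. I look at C1-S9 and C4-O6 once more. 100% into the stretch of the path in which the bonds change, the electronic energy at B3LYP-D3(BJ)/def2-SVP in the gas phase stands at 10.4 kcal/mol above the minimum at the reactant end of the path; C1-S9 is 1.92 Å long (bond order 0.72), C4-O6 is 2.86 Å long (0.04).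

At 100% of that stretch the path is not yet at its end: the energy there lies 2.9 kcal/mol above the minimum at the product end of the path. The calculation gives a reaction energy of 7.5 kcal/mol in electronic energy between the minima at the two ends of the path at B3LYP-D3(BJ)/def2-SVP in the gas phase. Oxidised sulfur needs a larger basis than def2-SVP. With the geometries unchanged, a better level, ωB97M-V/def2-TZVP, gives this step a reaction energy of -1.8 kcal/mol. By experiment this kind of rearrangement runs downhill, even where a calculation makes it uphill: in solution, propargylic sulfenates as a rule turn wholly into the allenyl sulfoxides.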